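Start with the neighbours of the moving bond in `c1cc2[c:8]([cH:2]n(C)c2cc1)-[c:6]1[c:10](-[c:7]2[c:1]3[cH:3]cccc3n([cH:5]2)C)[c:12](=[O:4])[nH]c(=O)[nH:11]1`, molecule A, and in `C[C@@H]1CCC[C@H](N1CC#CCn1n[c:13](-[c:14]2ccccc2)[n:19]([c:20]1=O)-[c:18]1[cH:15]ccc2cccc[c:16]12)C`, molecule B. Around C10-C7 of molecule A, C6 bears an aryl ring, C12 bears a carbonyl oxygen, C1 belongs to a fused ring and C5 bears a hydrogen. Next to the axis of molecule B, C16 belongs to a fused ring, C15 bears a hydrogen, C13 bears an aryl ring and C20 bears a carbonyl oxygen. OrbMol v2 (a neural network potential) produced the energies and structures. Read side by side, the drawings give the same set of neighbours: each axis has a ring with an aryl arm and a carbonyl on one end, and a fused aromatic system on the other end. The differences lie in the axis and its rings. In molecule A, C10-C7 joins carbon to carbon, linking a six-membered ring with ring nitrogens and carbonyl groups to the five-membered ring of an indole. In molecule B, N19-C18 joins nitrogen to carbon, linking a five-membered triazolone ring to a six-membered ring of a naphthalene. Each shows the passage of two linked aromatic rings through a common plane.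

Take molecule A first, where the aryl arm on C6 is a second indole and each indole carries a methyl on its ring nitrogen. At the saddle point C6 of molecule A faces C5 and C12 faces C1. The twist about C10-C7 of molecule A moves from about 55° through 3° at the transition state to about 80°. The torsion C6-C10-C7-C1 of molecule A is 176° at the transition state. Where C6 of molecule A passes C5, the nearest approach is C8···H5 at 2.31 Å. Where C12 of molecule A passes C1, the nearest approach is O4···H3 at 2.01 Å. The angle C10-C7-C5 of molecule A reads 123° at the saddle point, against 126° in the form it leaves and 127° in the form it reaches. The group joined through C8-C6 of molecule A turns as well. The measure is gas-phase electronic energy, from the starting form. The whole passage takes a climb of 10.6 kcal/mol to the saddle point for molecule A. Each barrier comes from one starting conformer only. End minus start of molecule A is 0.1 kcal/mol, too little to call one the lower. The potential mimics ωB97M-V in def2-TZVPD.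

Now turn to molecule B, where the arm on C13 is a phenyl ring and the naphthalene is attached through C18, the carbon beside its ring fusion. In the flat form of molecule B C13 lines up with C15, and C20 with C16. In the form it leaves the twist about N19-C18 of molecule B is about 70°, at the transition state 3°, in the form it reaches about 65°. Where C13 of molecule B passes C15, C14···H15 closes to 2.15 Å in the transition state. A turn about C13-C14 of molecule B comes with the motion. This turn meets a 24.4 kcal/mol barrier for molecule B. The step of molecule B ends 1.3 kcal/mol above its start. Each molecule has a single located saddle point here, and more may exist. Now set the two results next to each other. Molecule A passes over a barrier 13.8 kcal/mol lower than that of molecule B. Keep the rest of each drawing in view as well: molecule B has a chain on a ring nitrogen, running through an alkyne to a dimethylpiperidine, and molecule A has its uracil ring nitrogens bearing hydrogens. These are different molecules, so a gap in barrier need not come from the axis alone.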